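`CC(C)(C)[C:2]#[CH:7].C[S:1][OH:4]`

Two bonds to make, C7-H4 and C2-S1, and one to break, O4-H4, in `CC(C)(C)[C:2]#[CH:7].C[S:1][OH:4]>>CC(C)(C)[C:2](=[CH2:7])[S@:1](C)=[O:4]`. As drawn, from left to right, this step is a syn addition of a sulfenic acid to an alkyne over five centres, giving the vinyl sulfoxide. Left side, two molecules. One is tert-butylacetylene, `[CH:7]#[C:2]C(C)(C)C`: a terminal alkyne with the tert-butyl group on C2 and one hydrogen on C7. The other is methanesulfenic acid, `C[S:1][OH:4]`: S1 carries a methyl group and O4, and O4 carries H4. Right side, one molecule, the vinyl sulfoxide `[CH2:7]=[C:2]([S@:1](C)=[O:4])C(C)(C)C`. C2 holds the tert-butyl group and S1. C7 is a methylene end, its original hydrogen now joined by H4. C7-C2, a triple bond in the alkyne, is a double bond in the product. S1 holds the methyl group, C2 and O4, and the sulfur-oxygen link, single in the acid, is drawn double here. S1 is also drawn as a stereocentre with a set configuration. A reaction energy is the difference between the separate, relaxed molecules of the two sides; the comparison is of electronic energies in the gas phase; the geometries come from B3LYP-D3(BJ)/def2-SVP and stay the same at both levels. For this step the calculation gives a reaction energy of -15.5 kcal/mol at B3LYP/def2-SVP and of -24.4 kcal/mol at B3LYP-D3(BJ)/def2-SVP, a shift of -8.9 kcal/mol. Within the class, over 339 counted steps, the shift has a median of -6.9 kcal/mol, eight of ten from -9.5 kcal/mol to -5.3 kcal/mol; among those counted, this step lies inside that span. For a further step in this class, the estimate of the reaction energy at B3LYP-D3(BJ)/def2-SVP is the value at B3LYP/def2-SVP less 6.9 kcal/mol, give or take 2.6 kcal/mol (how far that span reaches from its median); that margin is on the change of level alone. Applied to this step, the rule turns -15.5 kcal/mol into -22.4 kcal/mol (less 6.9 kcal/mol); the value computed at B3LYP-D3(BJ)/def2-SVP is -24.4 kcal/mol; the two values lie 2.0 kcal/mol apart, inside the margin; the rule aside, 8.9 kcal/mol separates the value at B3LYP/def2-SVP from the value at B3LYP-D3(BJ)/def2-SVP.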